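A: Start with the drawing. The isobutyl member is `C[C:2]1=[C:5](CC(C)C)[CH2:8][O:9][S@:7](=O)[CH2:6]1` and the methoxycarbonyl member is `COC(=O)[C:5]1=[C:2](C)[CH2:6][S@:7](=O)[O:9][CH2:8]1`. Each is a six-membered ring holding a sulfur and a ring oxygen, with a double bond between C2 and C5. C2 bears a methyl group in both. C5 bears the group that varies.

B: And what happens to that ring?

A: It comes apart as `CC(C)C[C:5]1=[C:2](C)[CH2:6][S@@:7](=O)[O:9][CH2:8]1>>CC(C)C[C:5]([C:2](C)=[CH2:6])=[CH2:8].O=[S:7]=[O:9]`, and the methoxycarbonyl member does the same. C6-S7 and C8-O9 break, and sulfur dioxide leaves. C2-C5 drops to a single bond, while C6-C2, C5-C8 and S7-O9 rise to double bonds.

B: Then the varied group sits on no bond that breaks.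

A: Right. It stands on C5, next to C8, and C8 is the carbon that loses O9.

B: What would one expect from the structures alone?

A: The forecaster reasoned that the isobutyl chain would stay out of conjugation with the developing diene. It expected that chain to leave the barrier close to that of an unsubstituted parent. The ester carbonyl should join the pi system as it builds up at the transition state. The forecaster argued that the ester would also weaken the carbon-oxygen bond at C8. The forecaster concluded that the methoxycarbonyl member would have the lower barrier by a gap it named in advance.

B: Now the energies.

A: Here the level is ωB97M-V/def2-TZVP//B3LYP-D3(BJ)/def2-SVP in the gas phase, energies are told in electronic energy and a barrier is measured from the reactant at its lowest located minimum, save where something else is named. Each member's transition state is the exo one; the endo paths are not compared here. As for which member sits below the other, the blind forecast that the methoxycarbonyl member would have the lower barrier holds: the barrier in electronic energy above the reactant at its lowest located minimum at ωB97M-V/def2-TZVP//B3LYP-D3(BJ)/def2-SVP in the gas phase for the isobutyl member, 27.9 kcal/mol, is higher than that for the methoxycarbonyl member, 24.1 kcal/mol. The blind forecast of 1.5 kcal/mol for the gap by which the methoxycarbonyl member would lie below the other, both barriers taken in electronic energy above the reactant at its lowest located minimum at ωB97M-V/def2-TZVP//B3LYP-D3(BJ)/def2-SVP in the gas phase, came out 2.3 kcal/mol too small.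

B: State the difference once more, plainly.

A: In the calculation, the barrier in electronic energy above the reactant at its lowest located minimum at ωB97M-V/def2-TZVP//B3LYP-D3(BJ)/def2-SVP in the gas phase of the isobutyl member lies 3.8 kcal/mol above that of the methoxycarbonyl member.

B: Now the transition states, one bond at a time. Begin with C8-O9, beside the group.

A: The saddle point of the isobutyl member shows lengths of 2.27 Å for C6-S7 and 1.99 Å for C8-O9 at the transition state of the isobutyl member, and that of the methoxycarbonyl member shows lengths of 2.37 Å for C6-S7 and 1.97 Å for C8-O9 at the transition state of the methoxycarbonyl member. Charges are IAO charges and bond orders are Wiberg bond orders in the IAO basis, at B3LYP-D3(BJ)/def2-SVP. The two members are about the same in the C8-O9 distance, the charge on C6, the charge on C8, the charge on O9 and the charge on S7, all at the transition state.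

B: Then set the other breaking bond, C6-S7, side by side.

A: C6-S7 at the transition state of the methoxycarbonyl member, 2.37 Å, is longer than that bond at the transition state of the isobutyl member, 2.27 Å.

B: How evenly do the two bonds go, and where on the path does the saddle point stand?

A: C6-S7 and C8-O9 are about equally far along at the transition state of the methoxycarbonyl member, and the transition state is central in both members.

B: Where does the step end?

A: The reaction energy in electronic energy between the separate, relaxed molecules of the two sides at ωB97M-V/def2-TZVP//B3LYP-D3(BJ)/def2-SVP in the gas phase for the methoxycarbonyl member, 10.6 kcal/mol, and that for the isobutyl member, 10.9 kcal/mol, are about the same.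

B: Does the C6-S7 distance at the transition state go along with the barrier here?

A: In this pair the lower barrier in electronic energy above the reactant at its lowest located minimum at ωB97M-V/def2-TZVP//B3LYP-D3(BJ)/def2-SVP in the gas phase goes with the longer C6-S7 distance at the transition state.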